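`o1[cH:1][cH:2][cH:6][cH:3]1.COC(=O)[C:8](Br)=[CH2:7]`

On seeing the two structures, the forecaster thought of a ring that would be reluctant to react. The forecaster reasoned that this ring would give up some of its own stabilisation on the way to the saddle point. It reasoned that the barrier should therefore stand above that of a simple open-chain diene, and that the transition state should be early and close to the reactants in its look. The forecaster argued that the ester group and the bromine would both pull electron density out of the double bond of the other molecule, and that this should take something off the barrier again. From these two opposing effects the forecaster expected a barrier of middling height.

For the two new bonds the forecaster reasoned from the pattern of substituents. The forecaster judged that the unsubstituted methylene end, C7, would be the natural site of attack, so that C1-C7 should be the tighter contact at the saddle point. The forecaster thought that C8 would be the harder end to reach, since it carries both the bromine and the ester group. It thought as well that negative charge building up on C8 would be stabilised there, so that C3-C8 should stay the longer of the two contacts.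

The drawn structures fix the framework. In the naming used from here on, partner A is `[cH:6]1[cH:2][cH:1]o[cH:3]1`, which bears C1, C2, C3 and C6, and partner B is `[CH2:7]=[C:8](Br)C(=O)OC`, which bears C7 and C8. C1 and C3 are the two ring carbons next to the oxygen. C1-C7 forms and C3-C8 forms, which closes a new carbocycle bridged by that oxygen. In the product C2-C6 rises to a double bond, while C1-C2, C6-C3 and C7-C8 each drop to a single bond. At the exo saddle point, where the ester carbonyl group is s-cis to the C7-C8 double bond, the reacting atoms form a ring of six atoms.

The geometry comes next, starting at the methylene end. The optimised saddle point has C1-C7 at 1.87 Å at the transition state. For this contact, the forecast of 2.08 Å for C1-C7 came out 0.21 Å too long. At the substituted end the same structure shows C3-C8 at 2.49 Å. The forecast of 2.58 Å for C3-C8 came out 0.09 Å too long, which counts as a hit.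

How far each bond has come is counted in bond orders, and a convention is needed: the charges are IAO charges and the bond orders are of Wiberg's kind, in the IAO basis, at B3LYP-D3(BJ)/def2-SVP. By this count C1-C7 has made 61% of its change in bond order at the transition state, and C3-C8 has made 27% of its change in bond order. For the pair, the two forming bonds have made 44% of their change in bond order on average. Regarding the place of the saddle point along the path, the blind forecast that the transition state would be early does not hold: the transition state is central.

The height of the barrier remains. The convention for it is this: unless something else is named, an energy here is an electronic energy at M06-2X/def2-TZVP on geometries from B3LYP-D3(BJ)/def2-SVP in the gas phase, and a barrier is counted from the separated molecules. The calculation arrives at a barrier in electronic energy above the separated molecules at M06-2X/def2-TZVP//B3LYP-D3(BJ)/def2-SVP in the gas phase that comes to 18.8 kcal/mol. Against that value, the blind forecast of 18.5 kcal/mol for the barrier in electronic energy above the separated molecules at M06-2X/def2-TZVP//B3LYP-D3(BJ)/def2-SVP in the gas phase came out 0.3 kcal/mol too low, which counts as a hit.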